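`Cl[C:5]#[N+:4][N-:6]c1ccccc1.C[C:1]#[CH:7]>>C[c:1]1[c:5](Cl)[n:4][n:6](-c2ccccc2)[cH:7]1`

`Cl[C:5]#[N+:4][N-:6]c1ccccc1.CO[C:1]#[CH:7]>>CO[c:1]1[c:5](Cl)[n:4][n:6](-c2ccccc2)[cH:7]1`

One class holds both reactions shown: taken from left to right as drawn, either one is a 1,3-dipolar cycloaddition of a nitrile imine to an alkyne.

One change separates the two reactions: the group on C1 of the alkyne is a methyl group in the methyl member and a methoxy group, bound through its oxygen, in the methoxy member. The left-hand side of each member has two separate molecules. One is the nitrile imine, a chain of C5, N4 and N6 with chlorine on C5 and a phenyl group on N6. C5 and N4 share a triple bond, N4 carries a positive formal charge and N6 a negative one. The other molecule is the alkyne, with C1 triply bonded to C7 and a hydrogen on C7. The right-hand side of each member is one molecule, with a ring of five atoms: C1, C5, N4, N6 and C7. That side has two bonds which the left-hand side lacks, C5-C1 and N6-C7. No bond breaks as drawn. What is gone is the triple bond in C5-N4 and in C1-C7, both of them ring bonds on the right-hand side, along with the two formal charges. On both sides the changed group is attached directly to C1, one of the atoms whose bonds change.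

Structures are not part of the comparison: reactants and products are the gas-phase ones in both media; right-hand side less left-hand side, taken between the separate, relaxed molecules of the two sides: that is either member's reaction energy; two reaction energies within 1.0 kcal/mol of each other are too close to call; otherwise the more negative one is named as the lower; the level B3LYP-D3(BJ)/def2-SVP and electronic energy are common to the four reaction energies.

The methyl member has a reaction energy of -112.3 kcal/mol in the gas phase, the methoxy member one of -116.4 kcal/mol: a difference of 4.1 kcal/mol, and the methoxy member lies lower.

In a conductor-like polarizable continuum model of toluene the reaction energy of the methyl member is -111.6 kcal/mol and that of the methoxy member -115.9 kcal/mol: a difference of 4.3 kcal/mol, and the methoxy member lies lower.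

On paper, the methoxy member's reaction forwards and the methyl member's backwards add up to an exchange, whose energy is the methoxy member's reaction energy less the methyl member's.

Putting the conductor-like model of toluene in place of the gas phase shifts the methyl member's reaction energy by +0.7 kcal/mol and the methoxy member's by +0.5 kcal/mol: the difference goes from -4.1 kcal/mol to -4.3 kcal/mol, a change of 0.2 kcal/mol.

For this class the count runs over 190 pairs, which draw on 199 reactions: a reaction energy shifts by 0.8 kcal/mol in the median, a difference by 0.3 kcal/mol (sizes only); eight in ten differences change by 0.7 kcal/mol at most; a lower member can be named in the gas phase in 136 pairs: in the conductor-like model of toluene the same member is lower in 126, the other in none, and the call is too close in 10; the pairs counted for the class include this pair.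

In the case of one more pair from this class, carry the difference in the gas phase over unchanged; eight times out of ten the difference in the conductor-like model of toluene lies within 0.7 kcal/mol of that; of the 136 ranked pairs the ranking survives in 126; one reaction energy alone shifts by 0.8 kcal/mol in the median, at least double the 0.3 kcal/mol of a difference; agreement between the two settings is counted; the accuracy of the continuum model is a separate matter.

This pair: a change of 0.2 kcal/mol in the difference, within the 0.7 kcal/mol that covers eight pairs in ten; the methoxy member stays the lower member, in the gas phase and in the conductor-like model of toluene.

How often such an estimate holds was counted on some computed cases of the class; for further cases it may hold less often.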